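Start with what is on the page: `C1CCC(/[CH:9]=[S+:6]/[O-:2])C1.CC(=O)[C:5]#[CH:7]>>CC(=O)[C:5]1=[CH:7][C@@H:9](C2CCCC2)[S:6][O:2]1`. In the left-hand molecule, C9 holds one hydrogen and a cyclopentyl ring and is double-bonded to S6, and S6 carries O2. The drawing puts a plus charge on S6 and a minus charge on O2. In the other molecule, C5 and C7 are joined by a triple bond, C7 holds a hydrogen, and C5 holds an acetyl group. As drawn, from left to right, this step is a 1,3-dipolar cycloaddition of a sulfine (a thiocarbonyl oxide) to an alkyne.

Reading across the arrow, two new bonds are needed: C9-C7 forms and O2-C5 forms. C9-S6 drops to a single bond. C7-C5 is a triple bond on the left and a double bond on the right, with the acetyl group on C5 on both sides. The product is a five-membered ring of C5, C7, C9, S6 and O2, with the cyclopentyl ring on C9.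

For anyone planning to make this ring, the thing to ask about is the barrier, and the barrier here belongs to a level. At the saddle point the reacting atoms form a ring of five atoms, and that saddle point, with the minima on both sides, was optimised at B3LYP-D3(BJ)/def2-SVP. The other two levels, PBE0-D3(BJ)/def2-TZVP and ωB97X-D/6-311+G(d,p), are single points on those geometries. Two things are open. What does going to each of these levels do to the barrier, and how high is the barrier at each of them? What follows is electronic energy at B3LYP-D3(BJ)/def2-SVP in the gas phase wherever nothing else is named, with each barrier counted from the separated molecules.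

Start with the shifts. Set against B3LYP-D3(BJ)/def2-SVP, PBE0-D3(BJ)/def2-TZVP//B3LYP-D3(BJ)/def2-SVP raises the barrier, counted from the separated molecules, by 7.1 kcal/mol, both in electronic energy in the gas phase. Turning to the second single-point level, set against B3LYP-D3(BJ)/def2-SVP, ωB97X-D/6-311+G(d,p)//B3LYP-D3(BJ)/def2-SVP raises the barrier, counted from the separated molecules, by 9.3 kcal/mol, both in electronic energy in the gas phase.

Now the barriers themselves, level by level. For the level of the optimisation, the calculation gives a barrier of 5.9 kcal/mol in electronic energy above the separated molecules at B3LYP-D3(BJ)/def2-SVP in the gas phase. The first single point comes out at a barrier of 13.0 kcal/mol in electronic energy above the separated molecules at PBE0-D3(BJ)/def2-TZVP//B3LYP-D3(BJ)/def2-SVP in the gas phase. The second single point comes out at a barrier of 15.2 kcal/mol in electronic energy above the separated molecules at ωB97X-D/6-311+G(d,p)//B3LYP-D3(BJ)/def2-SVP in the gas phase.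

A chemist also wants to know what the whole change from the two starting molecules to the ring is worth. The optimisation level has a reaction energy in electronic energy between the separate, relaxed molecules of the two sides at B3LYP-D3(BJ)/def2-SVP in the gas phase that comes to -70.9 kcal/mol. Next comes a reaction energy in electronic energy between the separate, relaxed molecules of the two sides at PBE0-D3(BJ)/def2-TZVP//B3LYP-D3(BJ)/def2-SVP in the gas phase that comes to -59.0 kcal/mol. Last comes a reaction energy in electronic energy between the separate, relaxed molecules of the two sides at ωB97X-D/6-311+G(d,p)//B3LYP-D3(BJ)/def2-SVP in the gas phase that comes to -64.4 kcal/mol. Outside that comparison, ωB97M-V/def2-TZVP, which benchmarks usually find more accurate, gives this step a barrier of 17.8 kcal/mol and a reaction energy of -57.1 kcal/mol on the same geometries.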